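Which groups sit on or next to the reacting atoms of `C[C@H]1[C@H](C(F)(F)F)[C@@H:4]2[CH:9]=[CH:1][C@H:2]1[N:7]=[N:8]2>>C[C@H]1[C@H](C(F)(F)F)[CH:4]=[CH:9][CH:1]=[CH:2]1.[N:7]#[N:8]`? C2 and C4 are the two bridgeheads of the bicycle, and each bears one hydrogen. The ring carbon next to C2 bears a methyl group, and the ring carbon next to C4 bears the trifluoromethyl group. These two ring carbons are bonded to each other and form a saturated bridge.

As drawn, from left to right, this step is a retro-Diels-Alder loss of dinitrogen from the bicyclic adduct of an azine and an alkene.

What else links the bridgeheads? N7 and N8, joined by a double bond, form one bridge, with N7 on C2 and N8 on C4. C9 and C1, joined by a double bond, form the other, with C9 on C4 and C1 on C2.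

Which bonds change? C2-N7 breaks and N8-C4 breaks in the same step, and N7 and N8 leave as dinitrogen, with a triple bond between them.

What is new in the carbon ring? C2-C1 rises to a double bond, C4-C9 rises to a double bond, and C9-C1 drops to a single bond. The six-membered ring of `C[C@@H]1[CH:2]=[CH:1][CH:9]=[CH:4][C@H]1C(F)(F)F` is a cyclohexadiene, and C2 and C4 now bear one hydrogen and no nitrogen.

Counted from the reactant at its lowest located minimum: electronic energies, gas phase, geometries from B3LYP-D3(BJ)/def2-SVP throughout.

This step's barrier reads 8.5 kcal/mol at M06-2X/def2-TZVP and 9.7 kcal/mol at ωB97M-V/def2-TZVP, a move by +1.2 kcal/mol. That move has a median of +1.3 kcal/mol in its class (376 steps computed alike) and runs from +1.2 kcal/mol to +1.5 kcal/mol in eight of ten: this step lies at the lower edge of that span. The barrier at ωB97M-V/def2-TZVP of a next step computed alike is estimated by its barrier at M06-2X/def2-TZVP with the class's median added, give or take 0.2 kcal/mol: it held in eight of ten or more of these steps. If nothing is added, this step's barrier at M06-2X/def2-TZVP is 1.2 kcal/mol off the one at ωB97M-V/def2-TZVP; with the median added the sum reads 9.8 kcal/mol and misses by 0.1 kcal/mol: within the allowance. This step does not belong to the 376 steps counted.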